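Which orientation of the azide `N#CC[N:6]=[N+:8]=[N-:7]` across the alkyne `[CH:4]#[C:2]OC` has the lower barrier, and by how much?

The structures as drawn give the starting point. In the azide, N6 carries the cyanomethyl group, N8 is the central nitrogen, and N7 is the bare terminal nitrogen. In the alkyne, C2 carries the methoxy group through its oxygen, and C4 carries a hydrogen. Two new bonds must form in either orientation, and each closes a ring of five atoms.

The two paths differ in the pairing of the atoms. One, the substituted carbon at substituted nitrogen path, forms N6-C2 and N7-C4 and gives `CO[c:2]1[cH:4][n:7][n:8][n:6]1CC#N`. In this product the methoxy and cyanomethyl groups stand on the neighbouring ring atoms C2 and N6. The other, the substituted carbon at terminal nitrogen path, forms N6-C4 and N7-C2 and gives `COc1cn(CC#N)nn1`.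

From these structures the forecaster reasoned that the methoxy group would polarise the alkyne. C4 should hold the electron density and C2 should be left better suited to receive a nucleophilic nitrogen. The forecaster thought that the cyano group would lower the empty frontier orbital of the azide. In that orbital the largest lobe should sit on N7 and N6 should behave more as the donor. Matching the large lobes would pair N7 with C4 and N6 with C2. The forecaster judged that the methoxy and cyanomethyl groups meeting side by side would cost little next to the electronic mismatch of the other pairing. It reasoned that fairly synchronous bond formation would damp the electronic preference. The forecaster expected that the path joining N6 to C2 would have the lower barrier and that the gap would be clear but moderate.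

Unless something else is named, an energy here is an electronic energy at ωB97M-V/def2-TZVP on geometries from B3LYP-D3(BJ)/def2-SVP in the gas phase, and a barrier is counted from the separated molecules. On the order of the two barriers, the blind forecast that the substituted carbon at substituted nitrogen path would have the lower barrier holds: the barrier in electronic energy above the separated molecules at ωB97M-V/def2-TZVP//B3LYP-D3(BJ)/def2-SVP in the gas phase on the substituted carbon at terminal nitrogen path, 21.3 kcal/mol, is higher than that on the substituted carbon at substituted nitrogen path, 16.6 kcal/mol. The substituted carbon at substituted nitrogen path is favoured over the substituted carbon at terminal nitrogen path, of the paths computed, and the barrier in electronic energy above the separated molecules at ωB97M-V/def2-TZVP//B3LYP-D3(BJ)/def2-SVP in the gas phase of the substituted carbon at terminal nitrogen path lies 4.7 kcal/mol above that of the substituted carbon at substituted nitrogen path. As for the size of the gap, the blind forecast of 3.5 kcal/mol for the gap by which the substituted carbon at substituted nitrogen path would lie below the other, both barriers taken in electronic energy above the separated molecules at ωB97M-V/def2-TZVP//B3LYP-D3(BJ)/def2-SVP in the gas phase, came out 1.2 kcal/mol too small, which counts as a hit.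

How do the forming bonds compare at the two transition states? By bond order is meant the Wiberg bond order in the IAO basis, at B3LYP-D3(BJ)/def2-SVP. N6-C2 at the transition state of the substituted carbon at substituted nitrogen path, 2.14 Å, is shorter than N7-C4, 2.30 Å, and N6-C2 and N7-C4 are about equally far along at the transition state of the substituted carbon at substituted nitrogen path. N6-C4 at the transition state of the substituted carbon at terminal nitrogen path, 2.21 Å, is shorter than N7-C2, 2.30 Å, and at the transition state of the substituted carbon at terminal nitrogen path, N6-C4 and N7-C2 are about equally far along. Placed along the reaction, the transition state is early in both paths. Set side by side, the two paths are about the same in the mean share of their change in bond order that the two forming bonds have made and the synchronicity, all at the transition state.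

The products come next. Between the two sides of each reaction, the reaction energy in electronic energy between the separate, relaxed molecules of the two sides at ωB97M-V/def2-TZVP//B3LYP-D3(BJ)/def2-SVP in the gas phase on the substituted carbon at substituted nitrogen path, -80.9 kcal/mol, and that on the substituted carbon at terminal nitrogen path, -81.8 kcal/mol, are about the same.

A final comparison uses the method behind the geometries: the barrier in electronic energy above the separated molecules at B3LYP-D3(BJ)/def2-SVP in the gas phase on the substituted carbon at substituted nitrogen path, 11.4 kcal/mol, is lower than that on the substituted carbon at terminal nitrogen path, 14.6 kcal/mol.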